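Picture what the forecaster had in front of it: two drawn molecules, the ring they close to, the list of bonds that change, and the level and medium of the question. What did it lack? Every number. You are in the same seat for the next few minutes, so look at the drawing before anything else.

Here is the whole step: `CC(=O)[CH:5]=[N+:6]=[N-:1].NC(=O)[CH:3]=[CH2:7]>>CC(=O)[C@H:5]1[N:6]=[N:1][C@H:3](C(N)=O)[CH2:7]1`. To fix the names, partner A is `CC(=O)[CH:5]=[N+:6]=[N-:1]`, which bears N1, C5 and N6, and partner B is `[CH2:7]=[CH:3]C(N)=O`, which bears C3 and C7. Read the labels with me. C5 carries the acetyl group and a hydrogen, N6 sits in the middle of the three-atom unit, and N1 is its open end. On the other molecule C3 carries the amide group and C7 is the methylene end. C5-C7 forms and N1-C3 forms, so a ring closes, and the product `CC(=O)[C@@H]1C[C@@H](C(N)=O)N=N1` is a ring of five atoms as drawn.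

How did the forecaster get from there to a barrier? The forecaster reasoned that the acetyl group pulls electron density out of one molecule and that the amide group does the same to the other. It thought that such a pairing is mismatched and should push the barrier up. The forecaster argued that a diazo unit next to a carbonyl group is stabilised and would cost extra to bend toward the ring shape. From these two points it expected a barrier on the upper side of what it thought possible for such an addition.

And the geometry? The forecaster expected the carbon-carbon contact at the methylene end to develop readily, since that carbon is small. It reasoned that the contact at the amide-bearing carbon should trail and be the longer of the two. The forecaster pictured both contacts still beyond their final lengths and the alkene only partly pyramidalised, so it expected a saddle point before the midpoint of the path.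

Now to the calculation, starting with the shape of the path: the path has a single stage. The reacting atoms form a ring of five atoms at the saddle point, and the vibrational analysis there returns a single imaginary frequency of 456i cm-1. How close has the acetyl-bearing carbon come to the methylene end? The optimised structure has a C5-C7 distance of 2.12 Å at the transition state, against a C5-C7 distance of 1.53 Å at the product end of the path. The blind forecast of 2.20 Å for C5-C7 at the transition state was 0.08 Å too long, which counts as a hit. What about the nitrogen end? There you find an N1-C3 distance of 2.29 Å, on its way to an N1-C3 distance of 1.49 Å at the product end of the path. For this second contact, the blind forecast of 2.50 Å for N1-C3 at the transition state was 0.21 Å too long.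

Distances are one gauge, bond orders another. A word on definitions: charges are IAO charges and bond orders are Wiberg bond orders in the IAO basis, at B3LYP-D3(BJ)/def2-SVP. In these terms C5-C7 has covered 42% of the way to its product bond order at the transition state, and N1-C3 has covered 30% of the way to its product bond order. You can also take the mean: on average the two forming bonds stand at 36% of their change in bond order. As to where the saddle point lies along the path, the blind forecast that the transition state would be early holds: the saddle point is early.

What does bending each molecule cost? A convention comes before any energy: energies are given in enthalpy at ωB97M-V/def2-TZVP//B3LYP-D3(BJ)/def2-SVP in the gas phase, unless something else is named, and a barrier is counted from the separated molecules. Splitting the saddle point into its two pieces, the electronic distortion energy of partner A at B3LYP-D3(BJ)/def2-SVP in the gas phase, 22.5 kcal/mol, is larger than that of partner B, 8.0 kcal/mol. Against that cost stands an electronic interaction energy of -19.5 kcal/mol between the two distorted partners at the transition state at B3LYP-D3(BJ)/def2-SVP in the gas phase.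

How high, then, is the climb? It depends on the functional you ask: keeping the structures of the saddle point and of the minima on both sides as B3LYP-D3(BJ)/def2-SVP gave them, the barrier in enthalpy above the separated molecules in the gas phase is 11.7 kcal/mol at B3LYP-D3(BJ)/def2-SVP, 14.4 kcal/mol at M06-2X/6-311+G(d,p), 12.3 kcal/mol at PBE0-D3(BJ)/def2-TZVP, 14.7 kcal/mol at ωB97X-D/def2-SVP and 15.3 kcal/mol at ωB97M-V/def2-TZVP. Beyond the saddle point the ring closure ends with a -29.3 kcal/mol reaction energy in enthalpy between the separate, relaxed molecules of the two sides at ωB97M-V/def2-TZVP//B3LYP-D3(BJ)/def2-SVP in the gas phase. The figure to carry with you from this case is a 15.3 kcal/mol barrier in enthalpy above the separated molecules at ωB97M-V/def2-TZVP//B3LYP-D3(BJ)/def2-SVP in the gas phase. On the height of the climb, the blind forecast of 19.0 kcal/mol for the barrier in enthalpy above the separated molecules at ωB97M-V/def2-TZVP//B3LYP-D3(BJ)/def2-SVP in the gas phase was 3.7 kcal/mol too high.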